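Start with the groups around the reacting atoms in `Br/[CH:4]=[CH:6]/[CH:5]=[CH2:7].O=[N+]([O-])[C:2]#[C:1]C(F)(F)F>>O=[N+]([O-])[C:2]1=[C:1](C(F)(F)F)[CH2:7][CH:5]=[CH:6][C@H:4]1Br`. Bromine sits on C4, and C7 is a bare methylene end. On the other molecule, the nitro group sits on C2 and the trifluoromethyl group on C1.

What do the drawn bonds tell you? The step drawn here, read from left to right, is a Diels-Alder reaction with an alkyne as the dienophile. C7-C1 and C4-C2 are the new bonds, and the product ring has six atoms. C7-C5 and C6-C4 drop to single bonds and C1-C2 drops from a triple to a double bond, while C5-C6 rises to a double bond.

What would you expect before any calculation? The forecaster reasoned that the nitro and trifluoromethyl groups should make the triple bond very electron-poor and leave its empty orbital low. It judged that this orbital would pair well with the filled orbital of the diene. The forecaster thought the twist of the diene into its cisoid form would cost part of the barrier. Even so, the barrier should stay below that of an unactivated pair. For the whole step, the forecaster reasoned that trading pi bonds for two new sigma bonds should release energy, and that an alkyne should release more than an alkene.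

So how high is the barrier? One saddle point can be quoted as several numbers, and you need a convention before you can answer. For this case, unless the sentence names something else, read every energy as electronic energy at ωB97M-V/def2-TZVP on geometries from B3LYP-D3(BJ)/def2-SVP in the gas phase and every barrier as measured from the separated molecules. The calculation gives a 9.7 kcal/mol barrier in electronic energy above the separated molecules at ωB97M-V/def2-TZVP//B3LYP-D3(BJ)/def2-SVP in the gas phase. On the height of the climb, the blind forecast of 16.0 kcal/mol for the barrier in electronic energy above the separated molecules at ωB97M-V/def2-TZVP//B3LYP-D3(BJ)/def2-SVP in the gas phase was 6.3 kcal/mol too high.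

What happens if you keep the geometries and change the level? On the geometries optimised at B3LYP-D3(BJ)/def2-SVP, the saddle point's and those of the minima on both sides, the barrier in electronic energy above the separated molecules in the gas phase comes to 3.3 kcal/mol at B3LYP-D3(BJ)/def2-SVP, 2.8 kcal/mol at B3LYP-D3(BJ)/6-31G(d), 5.1 kcal/mol at PBE0-D3(BJ)/def2-TZVP and 9.7 kcal/mol at ωB97M-V/def2-TZVP. Now take the shifts one at a time. Set against B3LYP-D3(BJ)/def2-SVP, B3LYP-D3(BJ)/6-31G(d)//B3LYP-D3(BJ)/def2-SVP moves the barrier, counted from the separated molecules, by 0.5 kcal/mol: the two values count as about the same; both barriers are in electronic energy in the gas phase. Next, set against B3LYP-D3(BJ)/def2-SVP, PBE0-D3(BJ)/def2-TZVP//B3LYP-D3(BJ)/def2-SVP raises the barrier, counted from the separated molecules, by 1.8 kcal/mol; both barriers are in electronic energy in the gas phase.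

And the medium? Here is the first pair of continuum models. The barrier, counted from the separated molecules, moves by 0.8 kcal/mol on the way from the gas phase into a conductor-like polarizable continuum model of toluene, at B3LYP-D3(BJ)/def2-SVP, in electronic energy: the two values count as about the same. Its partner reads this way: the barrier, counted from the separated molecules, moves by 0.5 kcal/mol on the way from the gas phase into the SMD (solvation model based on density) continuum model of toluene, at B3LYP-D3(BJ)/def2-SVP, in electronic energy: the two values count as about the same. Now the second pair. The barrier, counted from the separated molecules, falls by 1.7 kcal/mol on the way from the gas phase into a conductor-like polarizable continuum model of acetonitrile, at B3LYP-D3(BJ)/def2-SVP, in electronic energy. Beside it stands the other model: the barrier, counted from the separated molecules, falls by 2.1 kcal/mol on the way from the gas phase into the SMD (solvation model based on density) continuum model of acetonitrile, at B3LYP-D3(BJ)/def2-SVP, in electronic energy.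

Where does the step lead? The path shows a -82.8 kcal/mol reaction energy in electronic energy between the minima at the two ends of the path at ωB97M-V/def2-TZVP//B3LYP-D3(BJ)/def2-SVP in the gas phase. The geometry's own level shows a -82.2 kcal/mol reaction energy in electronic energy between the minima at the two ends of the path at B3LYP-D3(BJ)/def2-SVP in the gas phase. The relaxed molecules show a -85.0 kcal/mol reaction energy in electronic energy between the separate, relaxed molecules of the two sides at ωB97M-V/def2-TZVP//B3LYP-D3(BJ)/def2-SVP in the gas phase. The blind forecast of -56.0 kcal/mol for the reaction energy in electronic energy between the separate, relaxed molecules of the two sides at ωB97M-V/def2-TZVP//B3LYP-D3(BJ)/def2-SVP in the gas phase was 29.0 kcal/mol too high.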